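Start with what the drawings allow, and claim nothing beyond them. The same partner, `CCCC#[N+][S-]`, meets two terminal alkenes: `C=Cc1ccoc1` in the 3-furyl member and `C=CSC` in the methylthio member. The labelled step of the first reads `CCC[C:8]#[N+:4][S-:2].c1cc([CH:1]=[CH2:9])co1>>CCC[C:8]1=[N:4][S:2][CH2:9][C@@H:1]1c1ccoc1`. Two bonds form, C8-C1 and S2-C9, and C1-C9 drops to a single bond. The triple bond C8-N4 ends as a double bond, and the product is a five-membered ring in both members.

Where does the change sit? It sits directly on C1, an atom that gains a bond. In the 3-furyl member C1 is bonded to a ring carbon, and in the methylthio member it is bonded to a sulfur atom. C9 carries only hydrogens in both.

What has to be known, then, is what this one exchange does to the barrier. The forecaster reasoned that positive character would build at C1 in the transition state. A sulfur lone pair on C1 should stabilize that character better than the furan ring attached there. The forecaster expected the furyl alkene to give up part of its conjugation as C1 pyramidalizes, and mistakenly assumed that the methylthio sulfur would stay conjugated throughout, though it too loses its conjugation as C1 becomes saturated. The forecaster concluded that the methylthio alkene would have the lower barrier, by a margin that it put into a figure.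

The level is ωB97M-V/def2-TZVP//B3LYP-D3(BJ)/def2-SVP in the gas phase and the energies are given in electronic energy, unless something else is named; a barrier is counted from the separated molecules. On the direction of the effect, the blind forecast that the methylthio member would have the lower barrier does not hold: the barrier in electronic energy above the separated molecules at ωB97M-V/def2-TZVP//B3LYP-D3(BJ)/def2-SVP in the gas phase for the methylthio member, 10.9 kcal/mol, is higher than that for the 3-furyl member, 6.9 kcal/mol. The blind forecast of 1.5 kcal/mol for the gap by which the methylthio member would lie below the other, both barriers taken in electronic energy above the separated molecules at ωB97M-V/def2-TZVP//B3LYP-D3(BJ)/def2-SVP in the gas phase, came out 5.5 kcal/mol too large. In the calculation, the barrier in electronic energy above the separated molecules at ωB97M-V/def2-TZVP//B3LYP-D3(BJ)/def2-SVP in the gas phase of the 3-furyl member lies 4.0 kcal/mol below that of the methylthio member.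

A barrier alone says nothing about the structure at the top, so the two transition states need a look of their own. Bond orders are Wiberg bond orders in the IAO basis, at B3LYP-D3(BJ)/def2-SVP. Begin with C8-C1, the bond made at the carbon that bears the group, and set S2-C9 beside it. C8-C1 and S2-C9 are about equally far along at the transition state of the methylthio member. At the transition state of the 3-furyl member, S2-C9 and C8-C1 are about equally far along.

Does anything in the bonds tell the two members apart? The two members are about the same in the mean share of their change in bond order that the two forming bonds have made, the share of its change in bond order that C8-C1 has made, the share of its change in bond order that S2-C9 has made and the synchronicity, all at the transition state.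

And where on the path do these structures stand? The transition state is early in both members.

Where does the step end for each member? The reaction energy in electronic energy between the separate, relaxed molecules of the two sides at ωB97M-V/def2-TZVP//B3LYP-D3(BJ)/def2-SVP in the gas phase for the methylthio member, -48.8 kcal/mol, and that for the 3-furyl member, -48.8 kcal/mol, are about the same.

One more pair of barriers remains to be looked at, from the method that built the geometries. The barrier in electronic energy above the separated molecules at B3LYP-D3(BJ)/def2-SVP in the gas phase for the methylthio member, 5.6 kcal/mol, is higher than that for the 3-furyl member, 2.3 kcal/mol.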